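`CS[C:9](=[S:4])[O:3][C@@H:5](C(F)(F)F)[CH2:8]C=O`

C5 carries the trifluoromethyl group and the oxygen O3, and O3 leads on to C9, which holds the thiocarbonyl sulfur S4 and a methylthio group. Next door, C8 carries the aldehyde group and the hydrogen H8. The step as drawn is `CS[C:9](=[S:4])[O:3][C@@H:5](C(F)(F)F)[CH2:8]C=O>>CS[C:9]([SH:4])=[O:3].O=C/[CH:8]=[CH:5]\C(F)(F)F`. As drawn, from left to right, this step is a Chugaev elimination. Reading the two sides, H8-S4 forms, while H8-C8 and C5-O3 break. C8-C5 rises to a double bond, O3-C9 rises to a double bond and C9-S4 drops to a single bond. At the transition state the reacting atoms form a ring of six atoms.

From these groups the forecaster reasoned that the trifluoromethyl group would disfavour positive charge at C5. It reasoned that C5-O3 would therefore lag. The aldehyde on C8 should acidify H8 and stabilise negative character at C8. The forecaster concluded that H8-C8 would change before C5-O3. The forecaster judged that the thermodynamically favourable run to the conjugated enal would put the transition state in the central region. It reasoned that all the bond changes would run in one stage with no intermediate. The acidic hydrogen should lower the barrier somewhat, and the trifluoromethyl group should raise the cost of losing the oxygen. The forecaster reasoned that these two effects would set the height of the barrier.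

Now to the calculation. Here the level is B3LYP-D3(BJ)/def2-SVP in the gas phase, energies are told in electronic energy and a barrier is measured from the minimum at the reactant end of the path, save where something else is named. The bond orders are of Wiberg's kind, in the IAO basis and the charges are IAO charges.

Follow H8 and O3 on the climb: the point at 25% of the stretch of the path in which the bonds change has an electronic energy at B3LYP-D3(BJ)/def2-SVP in the gas phase of 17.0 kcal/mol above the minimum at the reactant end of the path, with 2.01 Å for H8-S4 (bond order 0.12), 1.11 Å for H8-C8 (0.78), 1.59 Å for C5-O3 (0.81).

Where does the transition state lie? The transition state lies at 55% of the stretch of the path in which the bonds change. Back to H8 and O3 at that spot: the point at 55% of the stretch of the path in which the bonds change has an electronic energy at B3LYP-D3(BJ)/def2-SVP in the gas phase of 29.5 kcal/mol above the minimum at the reactant end of the path, with 1.69 Å for H8-S4 (bond order 0.42), 1.32 Å for H8-C8 (0.48), 1.91 Å for C5-O3 (0.42). On the position of this saddle point, the blind forecast that the transition state would be central holds: at the transition state the three forming and breaking bonds stand, on average, at 49% of their change in bond order; under 40% counts as early and over 60% as late, so it is central; the per cent of the stretch measures something else, the place on the way.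

Do the bonds change together or one after the other? The blind forecast that the path would run in one stage holds: along the path the bonds change in one stage. H8-S4 is half changed at 57% of the stretch of the path in which the bonds change, H8-C8 is half changed at 56% of that stretch, and C5-O3 is half changed at 53% of that stretch. The blind forecast that H8-C8 would change before C5-O3 along the path stays open: the calculation does not settle it.

How high is the climb? The calculation gives a barrier that comes to 35.4 kcal/mol in electronic energy above the minimum at the reactant end of the path at ωB97M-V/def2-TZVP//B3LYP-D3(BJ)/def2-SVP in the gas phase. Beside it stands a barrier that comes to 29.5 kcal/mol in electronic energy above the minimum at the reactant end of the path at B3LYP-D3(BJ)/def2-SVP in the gas phase. The blind forecast of 34.0 kcal/mol for the barrier in electronic energy above the minimum at the reactant end of the path at B3LYP-D3(BJ)/def2-SVP in the gas phase was 4.5 kcal/mol too high.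

From the point at 55% of the stretch of the path in which the bonds change, the energy has 31.1 kcal/mol yet to fall to the minimum at the product end of the path. The whole step comes with a reaction energy that comes to -1.6 kcal/mol in electronic energy between the minima at the two ends of the path at B3LYP-D3(BJ)/def2-SVP in the gas phase.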